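In `C[C@@:6]1(C(F)F)[CH:2]=[CH:9][C:4]1=O>>C/[C:6](C(F)F)=[CH:2]/[CH:9]=[C:4]=O`, the bond that has to break is C4-C6. As drawn, from left to right, this step is an electrocyclic ring opening of a cyclobutenone to a vinylketene. The ring of the reactant, as drawn, has four atoms, and it holds a carbonyl group and a carbon-carbon double bond. C4 is the carbonyl carbon. C2 and C9 are the two ring carbons that each bear one hydrogen, joined by the double bond. C6 carries a methyl group and a difluoromethyl group, and in the ring it is bonded to both C2 and C4, so the breaking bond joins the carbonyl carbon to the ring carbon that bears no hydrogen.

No pair of atoms has to be newly joined. The drawing asks for a shift along the chain: C9-C2 drops to a single bond, C2-C6 rises to a double bond and C4-C9 rises to a double bond, which leaves C4 with double bonds to C9 and to oxygen. How long has C4-C6 grown by the transition state, and how far has it come in bond order? Have the bonds along the chain moved as well? Does charge pile up on either end of the breaking bond as it parts? How high is the climb, and where does the step end?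

The saddle point has a single imaginary frequency of 517i cm-1. In the optimised structures the breaking bond passes from a C4-C6 distance of 1.58 Å at the reactant end of the path to a C4-C6 distance of 2.14 Å at the transition state. The bond orders are of Wiberg's kind, in the IAO basis and the charges are IAO charges, at B3LYP-D3(BJ)/def2-SVP. By that measure the structure has C4-C6 with a bond order of 0.38 at the transition state, and C4-C6 stands at 60% of its change in bond order. Along the chain, the same structure shows C4-C9 with a bond order of 1.32, C2-C6 with a bond order of 1.29 and C9-C2 with a bond order of 1.47. The calculation places a charge of 0.37 e on C4 at the reactant end of the path, then a charge of 0.39 e on C4 at the transition state. At the other end of the breaking bond it places a charge of -0.04 e on C6 at the reactant end of the path, then a charge of -0.09 e on C6 at the transition state. Where between reactant and product does this structure stand? The transition state is late, and the path runs in one stage.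

Now the climb. What follows is electronic energy at ωB97M-V/def2-TZVP on geometries from B3LYP-D3(BJ)/def2-SVP in the gas phase wherever nothing else is named, with each barrier counted from the reactant at its lowest located minimum. In the calculation, keeping the structures of the saddle point and of the minima on both sides as B3LYP-D3(BJ)/def2-SVP gave them, the barrier in electronic energy above the reactant at its lowest located minimum in the gas phase is 24.6 kcal/mol at B3LYP-D3(BJ)/def2-SVP, 22.7 kcal/mol at B3LYP-D3(BJ)/def2-TZVP, 27.4 kcal/mol at PBE0-D3(BJ)/def2-SVP, 30.1 kcal/mol at ωB97X-D/def2-SVP and 27.7 kcal/mol at ωB97M-V/def2-TZVP. Does a surrounding continuum change that height? The computed answer is that the barrier, counted from the reactant at its lowest located minimum, moves by 0.7 kcal/mol, which counts as about the same, on the way from the gas phase into the SMD (solvation model based on density) continuum model of acetonitrile, at B3LYP-D3(BJ)/def2-SVP, in electronic energy. Likewise, the barrier, counted from the reactant at its lowest located minimum, moves by 0.7 kcal/mol, which counts as about the same, on the way from the gas phase into the SMD (solvation model based on density) continuum model of toluene, at B3LYP-D3(BJ)/def2-SVP, in electronic energy. The calculation closes the step with a reaction energy of -2.4 kcal/mol at ωB97M-V/def2-TZVP//B3LYP-D3(BJ)/def2-SVP in the gas phase, in electronic energy, between the reactant and the product, each at its lowest located minimum.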